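In `O=[C:7]=[C:9](Cl)Cl.CC(=O)OCC[C:2]#[CH:3]>>CC(=O)OCC[C:2]1=[CH:3][C:9](Cl)(Cl)[C:7]1=O`, two chlorine atoms sit on C9 of the ketene, and its neighbour C7 carries the oxygen by a double bond. On the alkyne, C3 is the terminal carbon and bears one hydrogen, while C2 bears a two-carbon chain that ends at the oxygen of an acetate ester. As drawn, from left to right, this step is a [2+2] cycloaddition of a ketene with an alkyne to a cyclobutenone. The ketene brings its C9-C7 double bond to the reaction, and the alkyne brings its C2-C3 triple bond. Two bonds form, both between the two molecules: C9-C3 joins the carbon with the two chlorines to the terminal alkyne carbon, and C7-C2 joins the carbon with the oxygen to the alkyne carbon with the chain. C9-C7 drops to a single bond, and C2-C3 becomes a double bond. New in the product `CC(=O)OCC[C:2]1=[CH:3][C:9](Cl)(Cl)[C:7]1=O` is a four-membered ring of carbon atoms: C7 is a ring ketone carbon, C9 a ring carbon with two chlorines, and C2 and C3 are the ends of a ring double bond. Geometries from B3LYP-D3(BJ)/def2-SVP; on them electronic energies in the gas phase, barriers from the separated molecules. This step's barrier reads 8.4 kcal/mol at B3LYP-D3(BJ)/def2-SVP and 13.8 kcal/mol at B3LYP-D3(BJ)/def2-TZVP, a move by +5.4 kcal/mol. The moves of 102 steps computed alike in its class have the median +3.0 kcal/mol; eight of ten moves range from +2.2 kcal/mol to +4.3 kcal/mol: this step lies over the upper end of that span. Take the barrier at B3LYP-D3(BJ)/def2-SVP of a next step computed alike and add the median of its class; the barrier at B3LYP-D3(BJ)/def2-TZVP should lie within 1.3 kcal/mol of that: of the steps counted, eight of ten or more bear that out. Left as they are, this step's two barriers are 5.4 kcal/mol apart; the median puts the sum at 11.4 kcal/mol, a distance of 2.4 kcal/mol: outside the allowance. This step does not belong to the 102 steps counted.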